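Every bond stays in place across this step, and the benzene ring, its methylene arms and the ring amidines read the same at start and end: `[N:1]1CCN[C:5]=1[CH:4]1[CH2:8][CH2:7][N:9]([CH2:2]c2ccc(cc2)CN2CCC(CC2)C2=NCCN2)[CH2:6][CH2:3]1`. No bond forms or breaks: this is a piperidine ring moving out of its chair. The moving part is the labelled ring C6-C3-C4-C8-C7-N9, closed by the bond between N9 and C6; C4 carries a ring amidine through C5, and N9 carries the benzyl arm through C2. In the chair, C5 on C4 is equatorial and C2 on N9 is equatorial. A second piperidine with its own ring amidine hangs from the opposite corner of the benzene ring, outside the labelled atoms. A neural network potential named OrbMol v2 provided energies and coordinates.

The forecaster began from the familiar cost of leaving a chair in a saturated ring, with a crest where several ring bonds were forced towards eclipsing and a shallow twist-boat basin beyond it. N9, carrying a lone pair in place of a hydrogen, was taken to soften the torsions around it and to trim the barrier a little against the all-carbon ring. With both substituents starting equatorial, the forecaster saw no axial strain to release and charged the whole strain of the twist-boat in full. Both groups were judged able to stay roughly pseudo-equatorial, with N9 inverting cheaply to relieve any clash, while the benzyl arm swung along and the far half of the molecule stood as a spectator. The one possible offset, in the forecaster's view, was the polar hydrogen of the ring amidine on C4 leaning across the ring towards N9, though this was rated weak, as the twist kept C4 and N9 poorly aligned.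

A chair lies at the start and a twist-boat at the end. The potential was built to copy ωB97M-V with def2-TZVPD. Both minima and the saddle point between them lie on one continuous path. The measure is gas-phase electronic energy, from the first minimum. The ring makes a climb of 11.9 kcal/mol to the saddle point. The path was traced from a single starting conformer. For the barrier the forecast was 10.5 kcal/mol, 1.4 kcal/mol too low. The angle sum at N9 moves from about 335° through 350° at the top to about 340°. C4-C5 turns as well on the way. Counted from the start, the final form is 5.9 kcal/mol higher. The twist-boat then faces a return barrier of 6.0 kcal/mol. The guess of 5.5 kcal/mol for end minus start lay 0.4 kcal/mol too low. The step ends before the inverted chair, which was left out.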